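The bonds to be made and broken carry their atom labels in the reaction as drawn: `COC(=O)O[C:10]1=[CH:12][CH:1]=[C:5](C)[CH2:11][CH2:3]1.[CH2:4]=[CH2:7]>>COC(=O)O[c:10]1[cH:12][cH:1][c:5](C)[cH:11][cH:3]1.[CH3:4][CH3:7]`. The step drawn here, read from left to right, is a transfer of two hydrogens from a dihydroarene to an alkene, drawn as one step. H11-C4 and H3-C7 have to be made, and H11-C11 and C3-H3 have to be broken. The dihydroarene is a six-membered carbon ring. Two of its ring bonds, C10-C12 and C1-C5, are drawn double, with C12-C1 as the single bond joining them. C11 and C3 are neighbouring ring methylene carbons: C11 holds H11 and is bonded to C5, while C3 holds H3 and is bonded to C10. C5 carries a methyl group. C10, across the ring from C5, carries the oxygen of the methyl carbonate group. The alkene is ethene, with C4 and C7 joined by a double bond and no substituent on either carbon. C4 takes H11 and C7 takes H3, and C4-C7 drops to a single bond, which makes ethane. The new ring is a benzene ring, in which C11 and C3 each bear one hydrogen. One level throughout, B3LYP-D3(BJ)/def2-SVP, gas phase, geometries and harmonic frequencies included; in this class two molecules meet at the saddle point; each barrier is taken from the separated molecules. Zero-point energy is what a molecule's vibrations keep at absolute zero; a barrier takes in its change from starting point to saddle point. The correction of -2.6 kcal/mol carries this step's electronic barrier, 22.3 kcal/mol, to the barrier with zero-point energy, 19.7 kcal/mol. The median of the corrections over 50 counted steps of this class is -3.1 kcal/mol; between -3.6 kcal/mol and -2.4 kcal/mol lie four of five; the step told here lies inside that range. Once 3.1 kcal/mol was taken off, the electronic barrier came within the margin, 0.7 kcal/mol, of the barrier with zero-point energy in at least four of five counted steps; estimate a further step likewise. On this step the rule predicts 19.2 kcal/mol, the calculation finds 19.7 kcal/mol, 0.5 kcal/mol away, inside the margin. This step's electronic barrier is better taken from ωB97M-V/def2-TZVP, which on the same geometries gives 33.5 kcal/mol.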